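`N#Cc1ccc([C:9]2=[CH:4][C@@H:8]([SiH3:6])[CH:1]=[CH:7]2)cc1`

Start with what is on the ring as drawn. The silyl group sits on C8, with C4 and C1 as its ring neighbours, and the cyanophenyl group sits on C9, between C4 and C7. C8 is the one ring carbon outside the two double bonds, C9=C4 and C1=C7. Here is the reaction as drawn: `N#Cc1ccc([C:9]2=[CH:4][C@@H:8]([SiH3:6])[CH:1]=[CH:7]2)cc1>>N#Cc1ccc([C:9]2=[CH:7][C@H:1]([SiH3:6])[CH:8]=[CH:4]2)cc1`

As drawn, from left to right, this step is a [1,5]-sigmatropic shift of a silyl group around a cyclopentadiene ring.

Reading the two sides against each other, Si6-C1 forms and Si6-C8 breaks. C8-C4 and C7-C9 each rise to a double bond, while C1-C7 and C9-C4 each drop to a single bond. The ring itself stays closed.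

How hard should that be? The forecaster reasoned that a silyl group should walk easily around this ring. One would expect silicon to bridge C8 and C1 at the top of the climb, partly bonded to both. The forecaster argued that the long, weak bond to silicon and its vacant orbitals would make that passage comfortable. The forecaster thought the cyano group would pull density out of the ring and help a little. It reasoned that C9 stands apart from the two carbons exchanging silicon, so the effect should stay small.

Now for a real figure, and first the ground rules: what follows is electronic energy at ωB97M-V/def2-TZVP on geometries from B3LYP-D3(BJ)/def2-SVP in the gas phase wherever nothing else is named, with each barrier counted from the reactant at its lowest located minimum. The saddle point stands at a barrier in electronic energy above the reactant at its lowest located minimum at ωB97M-V/def2-TZVP//B3LYP-D3(BJ)/def2-SVP in the gas phase that comes to 12.6 kcal/mol. The blind forecast of 13.0 kcal/mol for the barrier in electronic energy above the reactant at its lowest located minimum at ωB97M-V/def2-TZVP//B3LYP-D3(BJ)/def2-SVP in the gas phase came out 0.4 kcal/mol too high, which counts as a hit.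

A chemist planning a reaction may want that figure in another currency. With zero-point energy counted, the calculation has a barrier in electronic energy with zero-point energy above the reactant at its lowest located minimum at ωB97M-V/def2-TZVP//B3LYP-D3(BJ)/def2-SVP in the gas phase that comes to 12.4 kcal/mol. The enthalpy version is a barrier in enthalpy above the reactant at its lowest located minimum at ωB97M-V/def2-TZVP//B3LYP-D3(BJ)/def2-SVP in the gas phase that comes to 11.9 kcal/mol.

The figure that goes into a rate equation is the gap between the transition state and the reactant with all thermal motion counted in.

Here that figure is a barrier in free energy (harmonic, 1 atm) above the reactant at its lowest located minimum at ωB97M-V/def2-TZVP//B3LYP-D3(BJ)/def2-SVP in the gas phase that comes to 13.0 kcal/mol. Treating the low modes differently yields a barrier in free energy (low modes after Grimme, 1 atm) above the reactant at its lowest located minimum at ωB97M-V/def2-TZVP//B3LYP-D3(BJ)/def2-SVP in the gas phase that comes to 12.9 kcal/mol. Changing the standard state as well brings us to a barrier in free energy (low modes after Grimme, 1 M) above the reactant at its lowest located minimum at ωB97M-V/def2-TZVP//B3LYP-D3(BJ)/def2-SVP in the gas phase that comes to 12.9 kcal/mol. Going from electronic energy to free energy (low modes after Grimme, 1 M) at B3LYP-D3(BJ)/def2-SVP in the gas phase moves the barrier, counted from the reactant at its lowest located minimum, by 0.3 kcal/mol, which counts as about the same.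

There is also the question of where the count begins. Starting from the end of the path itself, the climb comes out as a barrier in electronic energy above the minimum at the reactant end of the path at ωB97M-V/def2-TZVP//B3LYP-D3(BJ)/def2-SVP in the gas phase that comes to 12.6 kcal/mol.

That leaves where the step leads. The step has a reaction energy in electronic energy between the minima at the two ends of the path at ωB97M-V/def2-TZVP//B3LYP-D3(BJ)/def2-SVP in the gas phase that comes to 0.1 kcal/mol. It also has a reaction energy in electronic energy between the minima at the two ends of the path at B3LYP-D3(BJ)/def2-SVP in the gas phase that comes to 0.1 kcal/mol. The two sides show a reaction energy in electronic energy between the separate, relaxed molecules of the two sides at ωB97M-V/def2-TZVP//B3LYP-D3(BJ)/def2-SVP in the gas phase that comes to 0.0 kcal/mol. The blind forecast of 0.0 kcal/mol for the reaction energy in electronic energy between the separate, relaxed molecules of the two sides at ωB97M-V/def2-TZVP//B3LYP-D3(BJ)/def2-SVP in the gas phase came out exactly right, which counts as a hit.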